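Note to self, structures first, all from the drawing: `c1cc(C2CC2)cc([C:10]2=[CH:6][C:3](=[O:8])[C:9](=[O:4])[O:2]2)c1>>c1cc(C2CC2)cc([C:10]([CH:6]=[C:3]=[O:8])=[O:2])c1.[C-:9]#[O+:4]`. C10 carries the aryl ring, a benzene ring with a cyclopropyl group meta to the point of attachment. Its neighbour C6 carries one hydrogen. C3 and C9 are carbonyl carbons bonded to each other, with O8 on C3 and O4 on C9.

The step drawn here, read from left to right, is a loss of carbon monoxide from a furan-2,3-dione to an alpha-oxoketene.

The reactant has one five-membered ring, and going round it the atoms are O2, C9, C3, C6 and C10. O2 is the one ring oxygen, and it links C9 to C10. The ring's carbon-carbon double bond is C6-C10. All five ring bonds stand among the changes, so no ring bond comes through as drawn. The aryl ring and its cyclopropyl group are spectators: none of their bonds changes.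

Two bonds break, O2-C9 and C9-C3. That takes C9 out of the ring, and it leaves with O4 still attached, the two atoms now joined by the triple bond of carbon monoxide, `[C-]#[O+]`. What remains is an open chain, `[O:8]=[C:3]=[CH:6][C:10](=[O:2])c1cccc(C2CC2)c1`. O2-C10 rises to a double bond, so C10 is now a ketone carbon bearing the aryl ring. C6-C10 drops to a single bond. C3-C6 rises to a double bond, so C3, which keeps O8, is the ketene carbon, with double bonds to C6 and O8. C6 keeps its hydrogen and sits between the ketone carbon and the ketene carbon.

Both barriers are electronic energies in the gas phase, counted from the reactant at its lowest located minimum, on geometries from B3LYP-D3(BJ)/def2-SVP.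

From B3LYP-D3(BJ)/def2-SVP to ωB97M-V/def2-TZVP this step's barrier goes from 28.7 kcal/mol to 28.4 kcal/mol: by -0.3 kcal/mol.

Of its class 219 steps are computed alike: for them that move has a median of -0.5 kcal/mol, and eight of ten lie between -2.4 kcal/mol and +0.3 kcal/mol: this step lies inside that span.

A small median move, -0.5 kcal/mol: on a next step of this class computed alike allow for 1.9 kcal/mol around the barrier at B3LYP-D3(BJ)/def2-SVP with the median added: so near the sum came to the barrier at ωB97M-V/def2-TZVP in eight of ten or more of these steps.

Tried on this step: 28.2 kcal/mol expected, 28.4 kcal/mol found at ωB97M-V/def2-TZVP: off by 0.2 kcal/mol, inside the allowance.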